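A: What is the barrier of this step in two kinds of calculation, and what do I allow for on a next step like it?

B: Start with the groups at the reacting atoms in the reaction as drawn, `[H]/[O+:7]=[C-:6]/[CH:9](N)[C:3]#N>>N#[C:3]/[C:6]([OH:7])=[CH:9]/N`: an amino group and a cyano group share C9, the carbon next to C6, and O7 on C6 carries a hydrogen. The steps classed with this one are steps that start from one molecule, taken from a public data set and computed anew; they share one pattern of bonds with it: a carbon-carbon bond forms, a carbon-carbon bond breaks, a carbon-carbon single bond becomes a double bond and a carbon-oxygen double bond becomes a single bond. The sorting looks at the changing bonds and at which of them share an atom, at nothing beyond in the molecule; the members hold up to 10 non-hydrogen atoms. Now the reactant atom by atom. C3 is the carbon of the cyano group, triple-bonded to its nitrogen. C9 also bears one hydrogen, which gives it four partners: that hydrogen, the amino nitrogen, C3 and C6. C6 has two partners, C9 and O7, and bears no hydrogen. The drawing puts a double bond between C6 and O7, a formal negative charge on C6 and a formal positive charge on O7. In the step the cyano group moves from C9 to the neighbouring C6: C9-C3 breaks and C6-C3 forms. At the saddle point C3, C6 and C9 form a ring of three atoms, and O7 lies outside it. What is new in the product is a double bond C6-C9, with C6-O7 now a single bond: C6 bears the cyano group and a hydroxyl group, C9 keeps the amino group and its hydrogen, and the two formal charges are gone. Barriers from the minimum at the reactant end of the path, in electronic energy, in the gas phase, on geometries optimised at B3LYP-D3(BJ)/def2-SVP. From B3LYP/def2-SVP to B3LYP-D3(BJ)/def2-SVP this step's barrier goes from 10.4 kcal/mol to 10.5 kcal/mol: by +0.1 kcal/mol. Of its class 62 steps are computed alike: for them that move has a median of +0.1 kcal/mol, and eight of ten lie between -0.1 kcal/mol and +0.5 kcal/mol: this step lies inside that span. In the median the class hardly moves, by +0.1 kcal/mol: what matters is the allowance; what carries over to a next step computed alike is the barrier at B3LYP/def2-SVP plus the class's median, with an allowance of 0.4 kcal/mol, as an estimate of the barrier at B3LYP-D3(BJ)/def2-SVP: in the class itself that held for eight of ten or more of the steps. Taken as it is, this step's barrier at B3LYP/def2-SVP misses the one at B3LYP-D3(BJ)/def2-SVP by 0.1 kcal/mol; adding the median gives 10.5 kcal/mol and leaves 0.0 kcal/mol: within the allowance. This step is itself among the 62 steps counted.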